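On seeing `CC(C)O/[C:9](=[CH:8]/[C:5](C)=[O:7])[CH3:1]>>CC(C)O[C:9](/[CH:8]=[C:5](/C)[OH:7])=[CH2:1]`, the forecaster pictured a hydrogen bridging C1 and O7 in a cyclic transition state.

What does the drawing itself hold? On the left, C9 carries an isopropoxy group, the methyl carbon C1 and a double bond to C8. C8 bears one hydrogen and is joined to C5. C5 carries a second methyl group and a double bond to O7. On the right, the former H1 sits on O7 as a hydroxyl hydrogen and C1 is a methylene end. The H1-C1 bond breaks and the H1-O7 bond forms. C1-C9 rises to a double bond. C8-C5 rises to a double bond as well. C9-C8 drops to a single bond. C5-O7 drops to a single bond too. The isopropoxy group stays on C9 on both sides.

The step drawn here, read from left to right, is a [1,5] sigmatropic shift of hydrogen from a methyl group, cis to the carbonyl group, to the oxygen of an enone or enal, giving a dienol.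

How high should the climb be? The forecaster judged that the alkoxy group on C9 donated into the enone in a push-pull system. It reasoned that breaking this conjugated pattern would cost energy. The forecaster argued that the carbon-hydrogen bond at C1 was strong. It thought that the cyclic array would repay this with only modest delocalization. Loss of the vinylogous ester stabilization was expected to add to the barrier.

What should the saddle point look like? The forecaster reasoned that a dienol was less stable than its carbonyl tautomer. The step should therefore be uphill, and the transition state should resemble the product. H1 should be well detached from C1 and should already stand close to O7. That would make the transition state late.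

Now the calculation, and the height of the climb. Unless something else is named, an energy here is an enthalpy at ωB97M-V/def2-TZVP on geometries from B3LYP-D3(BJ)/def2-SVP in the gas phase, and a barrier is counted from the minimum at the reactant end of the path. On the geometries optimised at B3LYP-D3(BJ)/def2-SVP, the saddle point's and those of the minima on both sides, the barrier in enthalpy above the minimum at the reactant end of the path in the gas phase comes to 23.6 kcal/mol at B3LYP-D3(BJ)/def2-SVP, 27.6 kcal/mol at B3LYP/6-31G(d), 26.3 kcal/mol at M06-2X/6-311+G(d,p), 26.2 kcal/mol at ωB97X-D/def2-TZVP and 25.9 kcal/mol at ωB97M-V/def2-TZVP. The blind forecast of 42.0 kcal/mol for the barrier in enthalpy above the minimum at the reactant end of the path at ωB97M-V/def2-TZVP//B3LYP-D3(BJ)/def2-SVP in the gas phase lies 16.1 kcal/mol over the calculated value.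

And the two ends of the path? For the step as a whole, the calculation arrives at a reaction energy in enthalpy between the minima at the two ends of the path at ωB97M-V/def2-TZVP//B3LYP-D3(BJ)/def2-SVP in the gas phase that comes to 14.0 kcal/mol.

Does a continuum medium move the barrier? Going from the gas phase to a conductor-like polarizable continuum model of acetonitrile at B3LYP-D3(BJ)/def2-SVP, in electronic energy, raises the barrier, counted from the reactant at its lowest located minimum, by 1.1 kcal/mol. Going from the gas phase to the SMD (solvation model based on density) continuum model of toluene at B3LYP-D3(BJ)/def2-SVP, in electronic energy, moves the barrier, counted from the reactant at its lowest located minimum, by 0.5 kcal/mol, which counts as about the same.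

What kind of point is the top of the path? The path runs in one stage, and its saddle point carries a single imaginary frequency of 1617i cm-1. Within that mode, H1-O7 makes up 52% of the stretching of the two forming and breaking bonds in the imaginary mode, and H1-C1 makes up 48% of the stretching of the two forming and breaking bonds in the imaginary mode.

Where does H1 stand? It begins on C1, with H1-C1 at 1.10 Å at the reactant end of the path, and it finishes on O7, with H1-O7 at 0.98 Å at the product end of the path. Between these ends, the saddle point has H1-C1 at 1.43 Å at the transition state. The forecast of 1.42 Å for H1-C1 is 0.01 Å shorter than the calculated value and counts as a hit. On the oxygen side, the same structure has H1-O7 at 1.22 Å. The forecast of 1.22 Å for H1-O7 is exactly the calculated value and counts as a hit.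

Next come the bonds themselves. By bond order is meant the Wiberg bond order in the IAO basis, by charge the IAO charge, at B3LYP-D3(BJ)/def2-SVP. Around H1, the saddle point has a bond order of 0.41 for H1-C1 at the transition state and a bond order of 0.44 for H1-O7. Of the bonds drawn double only on the right, it has a bond order of 1.33 for C1-C9 and a bond order of 1.41 for C8-C5. Of those drawn double only on the left, it has a bond order of 1.28 for C9-C8 and a bond order of 1.38 for C5-O7.

What of the atoms at the two ends of the transfer, and the hydrogen between them? On H1 the calculation has a charge of 0.16 e on H1 at the reactant end of the path, then a charge of 0.27 e on H1 at the transition state. On C1 it has a charge of -0.40 e on C1 at the reactant end of the path, then a charge of -0.50 e on C1 at the transition state. On O7 it has a charge of -0.45 e on O7 at the reactant end of the path, then a charge of -0.45 e on O7 at the transition state.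

How far along is the step at the saddle point? H1-C1 has made 58% of its change in bond order, and H1-O7 has made 55% of its change in bond order. The two forming and breaking bonds have made 56% of their change in bond order on average, and the structure has a synchronicity of 0.97 at the transition state. The blind forecast that the transition state would be late does not hold: this is a central transition state.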